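Two bonds have to be made and two broken in the reaction `c1ccc(-c2cccc[n:2]2)cc1.C[C:8](=[O:5])[O:3][OH:7]>>c1ccc(-c2cccc[n+:2]2[O-:7])cc1.C[C:8]([OH:5])=[O:3]`. As drawn, from left to right, this step is an oxidation of a pyridine at nitrogen to its N-oxide by a peracid. The new bonds on the product side are N2-O7 and H7-O5; O7-H7 is lost, and O7-O3 is lost. One molecule on the reactant side is a pyridine with a phenyl group on a ring carbon. Its ring nitrogen, N2, has no formal charge and no hydrogen; it is bonded to two ring carbons, one bearing the phenyl group and one bearing a hydrogen. The other reactant is peracetic acid. Its carbonyl carbon, C8, carries a methyl group, a double bond to O5 and a single bond to O3. O3 is singly bonded to O7, and O7 carries H7 at the end of the chain. On the product side, the first molecule is the oxide of the phenyl-substituted pyridine: O7 is bonded to N2 alone, with a negative formal charge on O7 and a positive formal charge on N2. O7 passes from O3 to N2. The second product is acetic acid. H7 passes from O7 to O5, the oxygen that was the carbonyl oxygen of the peracid, and not to O3. C8-O5 drops to a single bond, and O3-C8 rises to a double bond, which makes O3 the carbonyl oxygen of the acid. Electronic energies in the gas phase are used throughout; a reaction energy is the difference between the separate, relaxed molecules of the two sides; the geometries come from B3LYP-D3(BJ)/def2-SVP and stay the same at both levels. For this step the calculation gives a reaction energy of -23.6 kcal/mol at B3LYP-D3(BJ)/def2-SVP and of -22.7 kcal/mol at B3LYP-D3(BJ)/def2-TZVP; that is a shift of +0.9 kcal/mol. In this class, with 58 steps counted, shifts run from +0.8 kcal/mol to +1.5 kcal/mol in eight cases of ten, with a median of +0.9 kcal/mol; among those counted, this step lies inside that span. For a further step in this class, the reaction energy at B3LYP-D3(BJ)/def2-TZVP is estimated as the one at B3LYP-D3(BJ)/def2-SVP plus 0.9 kcal/mol, give or take 0.6 kcal/mol, that span's farthest reach from its median; what the margin covers is the shift's spread among the counted steps, not the error of either level. Worked on this step, -23.6 kcal/mol plus 0.9 kcal/mol makes -22.7 kcal/mol: the value at B3LYP-D3(BJ)/def2-TZVP, to the tenth.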